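How high is the barrier to the one new bond that this step has to make? Let us put the step on the board: `c1(cc(nc([c:1]1)N(C(c1c(cccc1)Cl)=O)C[CH:7]=[CH2:4])C)C>>Clc1c(cccc1)C(=O)N1c2nc(C)cc(C)[c:1]2[CH2:4][CH:7]C1`. As drawn, the step is a six-membered ring closure by an aryl radical on an allyl group.

We begin with the left side. C1 is the pyridine ring carbon with the open valence. Its neighbours are the ring carbon bearing a methyl group and the ring carbon bearing the amide nitrogen. That nitrogen carries the chlorobenzoyl group and the allyl group. In the allyl group, C4 is the terminal methylene carbon, C7 is the internal carbon, and the two share the double bond. On the right, C4-C1 is a new bond, C4-C7 drops to a single bond, and C7 carries the unpaired electron. No bond is drawn as breaking.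

Two questions now stand on the board. How long is the forming bond at the saddle point, and how far has the double bond stretched there? We find C4-C1 measuring 2.33 Å at the saddle point, beside C4-C7 at 1.34 Å in the transition state. For the double bond we set next to these C4-C7 measuring 1.32 Å at the start of the path. And what do the two bonds look like in their final form? The optimised structure shows a C4-C1 distance of 1.51 Å at the end of the path, beside C4-C7 measuring 1.49 Å at the path's product end.

Now the energies: the zero is the minimum on the reactant side, with gas-phase electronic energy. The source of both energies and geometries is a neural network potential named OrbMol v2. The step carries a barrier of 4.9 kcal/mol. And where does the step finish? The calculation arrives at a reaction energy that comes to -40.5 kcal/mol from the first minimum to the last. The path began from a single initial conformer. The potential approximates ωB97M-V with def2-TZVPD.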